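The forecaster's first thought on seeing `c1ccc([CH:4]=[N+:5]=[N-:1])cc1.FC(F)(F)C[C:7]#[CH:8]>>FC(F)(F)C[C:7]1=[CH:8][N:1]=[N:5][C@@H:4]1c1ccccc1` concerned the kind of step drawn. The step drawn here, read from left to right, is a 1,3-dipolar cycloaddition of a diazo compound to an alkyne. Partner A is `[N-:1]=[N+:5]=[CH:4]c1ccccc1`, which bears N1, C4 and N5, and partner B is `[CH:8]#[C:7]CC(F)(F)F`, which bears C7 and C8. The drawing alone settles a few things. C4 carries the phenyl ring, C7 carries the methylene end bearing the trifluoromethyl group, and C8 carries a hydrogen. Two new bonds form, C4-C7 and N1-C8, and a five-membered ring closes.

Everything beyond that has to be reasoned or computed. The forecaster pictured the diazo compound as a nucleophilic dipole. It reasoned that the filled orbital of this dipole would feed into the empty orbital of the alkyne. The forecaster thought that the trifluoromethyl group would lower that empty orbital by induction. It reasoned that C7 would carry the larger orbital coefficient. The forecaster expected C4-C7 to be the shorter forming bond at the transition state and N1-C8 to be noticeably longer. Phenyl conjugation should stabilize the dipole and should raise the barrier somewhat. The inductive pull should lower it a little. The forecaster concluded that the transition state would be early because the bonds would still be long.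

What has to be known to test all this? The lengths come to hand most directly, so how long are the two contacts at the saddle point? The optimised structure has a C4-C7 distance of 2.28 Å at the transition state, and the forecast of 2.25 Å for C4-C7 proved 0.03 Å too short, which counts as a hit. Then the second contact: the calculation has an N1-C8 distance of 2.24 Å, and the forecast of 2.55 Å for N1-C8 proved 0.31 Å too long. What are these distances to be measured against? Next to them stand a C4-C7 distance of 1.51 Å at the product end of the path and an N1-C8 distance of 1.43 Å.

Distances are one measure and bond orders another. Here, by bond order is meant the Wiberg bond order in the IAO basis, by charge the IAO charge, at B3LYP-D3(BJ)/def2-SVP. The bond order of C4-C7 at the transition state, 0.29, and that of N1-C8, 0.29, are about the same. C4-C7 has covered 29% of the way to its product bond order at the transition state, and N1-C8 has covered 26% of the way to its product bond order. At the transition state, C4-C7 and N1-C8 are about equally far along. What of the bonds that the reactants bring along? The saddle point has C4-N5 with a bond order of 1.27 at the transition state, C7-C8 with a bond order of 2.55 and N1-N5 with a bond order of 2.28. Could anything stable lie between the two ends? The path runs in one stage. The two forming bonds have made 27% of their change in bond order on average at the transition state. As to the look of the transition state, the blind forecast that the transition state would be early holds: this is an early transition state.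

Which way does charge move between the two molecules? Partner A has given up 0.10 e of charge at the transition state, and partner B has taken up 0.10 e of charge at the transition state.

The energies remain, and a convention has to be fixed before any of them can mean anything: unless the sentence names something else, read every energy as electronic energy at ωB97M-V/def2-TZVP on geometries from B3LYP-D3(BJ)/def2-SVP in the gas phase and every barrier as measured from the separated molecules. How do the frontier orbitals line up? The gap from the HOMO of partner A to the LUMO of partner B at B3LYP-D3(BJ)/def2-SVP, 6.1 eV, and the gap from the HOMO of partner B to the LUMO of partner A at B3LYP-D3(BJ)/def2-SVP, 6.2 eV, are about the same. What lies between the two sides of the drawn step? The calculation gives a reaction energy of -54.7 kcal/mol at ωB97M-V/def2-TZVP//B3LYP-D3(BJ)/def2-SVP in the gas phase, in electronic energy, between the separate, relaxed molecules of the two sides. And what does reaching the saddle point cost each molecule? The electronic distortion energy of partner A at B3LYP-D3(BJ)/def2-SVP in the gas phase, 17.6 kcal/mol, is larger than that of partner B, 11.5 kcal/mol. Against that stands an electronic interaction energy of -19.0 kcal/mol between the two distorted partners at the transition state at B3LYP-D3(BJ)/def2-SVP in the gas phase. Do these parts close the account? The 17.6 kcal/mol of electronic energy to distort partner A, the 11.5 kcal/mol of electronic energy to distort partner B and the electronic interaction energy of -19.0 kcal/mol between them add up to the barrier of 10.1 kcal/mol in electronic energy above the separated molecules at B3LYP-D3(BJ)/def2-SVP in the gas phase. One height is still open, and the sceptic's last question is how great it is. The calculation arrives at a barrier of 14.7 kcal/mol at ωB97M-V/def2-TZVP//B3LYP-D3(BJ)/def2-SVP in the gas phase, in electronic energy, above the separated molecules. The blind forecast of 14.0 kcal/mol for the barrier in electronic energy above the separated molecules at ωB97M-V/def2-TZVP//B3LYP-D3(BJ)/def2-SVP in the gas phase proved 0.7 kcal/mol too low, which counts as a hit.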